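`C[C:2](=[O:9])[C:6](c1ccccn1)=[C:1]=[O:4].C[C:10](C(F)(F)F)=[O:8]`

Bonds to make: O9-C10 and C1-O8, with none marked to break, across the reaction `C[C:2](=[O:9])[C:6](c1ccccn1)=[C:1]=[O:4].C[C:10](C(F)(F)F)=[O:8]>>C[C:2]1=[C:6](c2ccccn2)[C:1](=[O:4])[O:8][C@:10](C)(C(F)(F)F)[O:9]1`. The step drawn here, read from left to right, is a [4+2] cycloaddition of an alpha-oxoketene with a carbonyl compound to a 1,3-dioxin-4-one. Notes to self: read the partners off one at a time. The alpha-oxoketene is `C[C:2](=[O:9])[C:6](c1ccccn1)=[C:1]=[O:4]`: C6 is double-bonded to C1, and C1 is double-bonded to O4, which makes up the ketene end. C6 also carries a pyridine ring, attached through the ring carbon next to the nitrogen, plus the acetyl carbon C2, which has a methyl group and its carbonyl oxygen O9. The carbonyl compound is the ketone `C[C:10](C(F)(F)F)=[O:8]`: C10 has a methyl group, a trifluoromethyl group and a double bond to O8. The atoms O9, C2, C6 and C1 supply the four-atom part of the cycloaddition, and C10 and O8 the two-atom part. The product is `C[C:2]1=[C:6](c2ccccn2)[C:1](=[O:4])[O:8][C@:10](C)(C(F)(F)F)[O:9]1`, a six-membered ring running C2, C6, C1, O8, C10, O9 and back to C2. Bookkeeping for the remaining bonds: C2-C6 rises to a double bond. O9-C2 drops to a single bond, as do C6-C1 and C10-O8. In the product, C1 is a carbonyl carbon bonded to O4, O8 and C6. C10 bears O8, O9, the methyl group and the trifluoromethyl group, and is drawn with one configuration. On the new ring double bond, C2 has the methyl group and O9, and C6 has the pyridine ring. The barriers told here are electronic energies, all at B3LYP-D3(BJ)/def2-SVP; every barrier is taken from the separated molecules; the structures are the gas-phase ones throughout, and a solvent model is laid on them in single-point calculations. For this step the calculation gives a barrier of 4.1 kcal/mol in the gas phase and of 6.4 kcal/mol in a conductor-like polarizable continuum model of acetonitrile; the shift with the change of medium is +2.3 kcal/mol. Among the steps counted for the class, 86 in all, the median shift of the barrier is +2.6 kcal/mol; eight of ten lie between +1.2 kcal/mol and +3.4 kcal/mol; this step is one of the counted; it lies within that span. When a further step of the class is taken up, to get the barrier in the conductor-like model of acetonitrile, add 2.6 kcal/mol to the one in the gas phase, the margin being 1.4 kcal/mol (so far does the span reach from its median); what the margin covers is the shift's spread among the counted steps, not a model's error; more than half of the median shift is margin here (1.4 kcal/mol of 2.6 kcal/mol): the direction carries to a further step, the size much less so. Carried out on this step, the rule gives 4.1 kcal/mol plus 2.6 kcal/mol, that is 6.7 kcal/mol; computed in the conductor-like model of acetonitrile, the barrier is 6.4 kcal/mol; the gap, 0.3 kcal/mol, lies inside the margin; had nothing been added, 2.3 kcal/mol would lie between the two.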